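What does swapping the methoxymethyl group on the alkyne for a 2-thienyl group do to this ring closure?

Let's begin with the drawing, before any energy comes in: `C[N-:9][N+:1]#[C:2]c1ccccc1.COC[C:8]#[CH:4]>>COC[c:8]1[c:2](-c2ccccc2)[n:1][n:9](C)[cH:4]1`. On one side stands `C[N-:9][N+:1]#[C:2]c1ccccc1`, with a phenyl group on C2 and a methyl group on N9. On the other side stands `[CH:4]#[C:8]COC`, where C8 and C4 are the two ends of the triple bond. C8 bears the methoxymethyl group, and C4 bears only a hydrogen. The new bonds are C2-C8 and N9-C4, and the product is a ring of five atoms. The second alkyne, `[CH:4]#[C:8]c1cccs1`, has the 2-thienyl ring on C8 and is otherwise the same. So the change sits directly on an atom that gains a bond.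

From the structures alone, what should that do? The forecaster reasoned that the conjugating 2-thienyl ring would improve both frontier interactions and would spread the character building on C8. The methoxymethyl group was thought to offer no conjugation, only a small inductive pull. The forecaster expected some penalty from twisting the ring as the phenyl group came near. The forecaster concluded that the 2-thienyl member would have the lower barrier and would lead by a definite gap.

Now for the energies: the level here is ωB97M-V/def2-TZVP//B3LYP-D3(BJ)/def2-SVP in the gas phase and the kind of energy electronic energy, save where another is named; a barrier is measured from the complex of the two partners. The blind forecast that the 2-thienyl member would have the lower barrier does not hold: the barrier in electronic energy above the complex of the two partners at ωB97M-V/def2-TZVP//B3LYP-D3(BJ)/def2-SVP in the gas phase for the 2-thienyl member, 12.3 kcal/mol, is higher than that for the methoxymethyl member, 9.4 kcal/mol. On the size of the gap, the blind forecast of 2.0 kcal/mol for the gap by which the 2-thienyl member would lie below the other, both barriers taken in electronic energy above the complex of the two partners at ωB97M-V/def2-TZVP//B3LYP-D3(BJ)/def2-SVP in the gas phase, came out 4.9 kcal/mol too large. Put directly, the barrier in electronic energy above the complex of the two partners at ωB97M-V/def2-TZVP//B3LYP-D3(BJ)/def2-SVP in the gas phase of the 2-thienyl member lies 2.9 kcal/mol above that of the methoxymethyl member.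

Next, let's look inside the two transition states. The bond orders are of Wiberg's kind, in the IAO basis and the charges are IAO charges, at B3LYP-D3(BJ)/def2-SVP. The group sits on C8, and the bonds to ask about are C2-C8 and N9-C4. Starting with the methoxymethyl member, N9-C4 and C2-C8 are about equally far along at the transition state of the methoxymethyl member. Setting the pair side by side, the two members are about the same in the mean share of their change in bond order that the two forming bonds have made, the charge on N9 and the charge on C8, all at the transition state. As for the position on the path, the transition state is early in both members.

How evenly do the two new bonds change? Here the pair can be told apart: the synchronicity at the transition state of the methoxymethyl member, 0.96, is larger than that at the transition state of the 2-thienyl member, 0.85.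

Which charges are worth comparing? Look at the two atoms that the forming bonds join to C8 and to N9. At the phenyl-bearing carbon, the charge on C2 at the transition state of the 2-thienyl member, 0.02 e, is more positive than that at the transition state of the methoxymethyl member, -0.01 e. At the terminal alkyne carbon, the charge on C4 at the transition state of the methoxymethyl member, -0.22 e, is more negative than that at the transition state of the 2-thienyl member, -0.19 e.

And where does the step end? Once the ring is closed, the reaction energy in electronic energy between the minima at the two ends of the path at ωB97M-V/def2-TZVP//B3LYP-D3(BJ)/def2-SVP in the gas phase for the methoxymethyl member, -110.5 kcal/mol, is lower than that for the 2-thienyl member, -106.8 kcal/mol.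

Two barriers from the optimisation stage stand beside these, a barrier of 7.4 kcal/mol in electronic energy above the complex of the two partners at B3LYP-D3(BJ)/def2-SVP in the gas phase for the methoxymethyl member and a barrier of 10.8 kcal/mol in electronic energy above the complex of the two partners at B3LYP-D3(BJ)/def2-SVP in the gas phase for the 2-thienyl member.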